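How high is the barrier of this step, and what does "the barrier" actually mean when several numbers can be quoted for it?

Start with what is drawn: `F[C@H:7]([CH:3]=[CH2:2])[C@H:4](F)[CH:5]=[CH2:9]>>F/[CH:7]=[CH:3]/[CH2:2][CH2:9]/[CH:5]=[CH:4]/F`. C7 and C4 are bonded to each other. C7 carries one fluorine and is joined to C3, which is double-bonded to C2. C4 carries the other fluorine and is joined to C5, which is double-bonded to C9. Both fluorines therefore sit on the two carbons of the bond that breaks. The C2-C9 bond forms and C7-C4 breaks. C3-C7 rises to a double bond and C4-C5 rises to a double bond; C2-C3 drops to a single bond and C5-C9 drops to a single bond. Each fluorine ends up on a carbon of a double bond.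

As drawn, from left to right, this step is a Cope rearrangement.

The forecaster expected the two fluorines to weaken the bond that breaks. It reasoned that the barrier should sit somewhat below that of the unsubstituted diene. For the energy of the whole step, the forecaster reasoned that one carbon-carbon single bond is traded for another and that two double bonds are traded for two double bonds. Fluorine on a vinylic carbon should cost a little. Losing the repulsion between the neighbouring fluorines and gaining what the forecaster mistook for two internal alkenes (both in fact lie at the ends of the carbon chain) should offset that cost. The forecaster concluded that the step should end slightly downhill.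

Before any height, the ground rules: unless something else is named, an energy here is an electronic energy at ωB97M-V/def2-TZVP on geometries from B3LYP-D3(BJ)/def2-SVP in the gas phase and a barrier is counted from the reactant at its lowest located minimum. For the climb to the saddle point, the calculation has a barrier that comes to 40.7 kcal/mol in electronic energy above the reactant at its lowest located minimum at ωB97M-V/def2-TZVP//B3LYP-D3(BJ)/def2-SVP in the gas phase. The blind forecast of 31.0 kcal/mol for the barrier in electronic energy above the reactant at its lowest located minimum at ωB97M-V/def2-TZVP//B3LYP-D3(BJ)/def2-SVP in the gas phase turned out 9.7 kcal/mol too low.

That is our starting figure, and now we change the kind of energy step by step. Zero-point energy comes next, and with it we have a barrier that comes to 39.7 kcal/mol in electronic energy with zero-point energy above the reactant at its lowest located minimum at ωB97M-V/def2-TZVP//B3LYP-D3(BJ)/def2-SVP in the gas phase. Enthalpy brings us to a barrier that comes to 39.1 kcal/mol in enthalpy above the reactant at its lowest located minimum at ωB97M-V/def2-TZVP//B3LYP-D3(BJ)/def2-SVP in the gas phase. At B3LYP-D3(BJ)/def2-SVP in the gas phase, enthalpy in place of electronic energy lowers the barrier, counted from the reactant at its lowest located minimum, by 1.6 kcal/mol. Free energy appears as a barrier that comes to 40.8 kcal/mol in free energy (harmonic, 1 atm) above the reactant at its lowest located minimum at ωB97M-V/def2-TZVP//B3LYP-D3(BJ)/def2-SVP in the gas phase. A different treatment of the low modes leads to a barrier that comes to 40.5 kcal/mol in free energy (low modes after Grimme, 1 atm) above the reactant at its lowest located minimum at ωB97M-V/def2-TZVP//B3LYP-D3(BJ)/def2-SVP in the gas phase.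

A standard state is the reference to which a free energy is tied: a fixed pressure for a gas, or a fixed concentration for a dissolved species. On the concentration reference, the harmonic treatment has a barrier that comes to 40.8 kcal/mol in free energy (harmonic, 1 M) above the reactant at its lowest located minimum at ωB97M-V/def2-TZVP//B3LYP-D3(BJ)/def2-SVP in the gas phase. The low-mode treatment on that reference has a barrier that comes to 40.5 kcal/mol in free energy (low modes after Grimme, 1 M) above the reactant at its lowest located minimum at ωB97M-V/def2-TZVP//B3LYP-D3(BJ)/def2-SVP in the gas phase.

Now the zero of the count. The end of the path is a starting point of its own, and the reactant's lowest minimum need not be the structure found there. From that end, the calculation arrives at a barrier that comes to 39.8 kcal/mol in electronic energy above the minimum at the reactant end of the path at ωB97M-V/def2-TZVP//B3LYP-D3(BJ)/def2-SVP in the gas phase.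

Finally, where does the step lead? The step has a reaction energy of 0.1 kcal/mol in electronic energy between the minima at the two ends of the path at ωB97M-V/def2-TZVP//B3LYP-D3(BJ)/def2-SVP in the gas phase. It also shows a reaction energy of -2.4 kcal/mol in electronic energy between the minima at the two ends of the path at B3LYP-D3(BJ)/def2-SVP in the gas phase. The step has a reaction energy of 0.7 kcal/mol in electronic energy between the reactant and the product, each at its lowest located minimum at ωB97M-V/def2-TZVP//B3LYP-D3(BJ)/def2-SVP in the gas phase. The blind forecast of -4.0 kcal/mol for the reaction energy in electronic energy between the reactant and the product, each at its lowest located minimum at ωB97M-V/def2-TZVP//B3LYP-D3(BJ)/def2-SVP in the gas phase turned out 4.7 kcal/mol too low.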